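The forecaster could see the structures, the bonds that change, the level and the medium. It could see no number from the calculation. I start where it started, with this reaction: `C[C:5]1=[C-:1][NH+:4]=[CH:3][C@@H:6]1C>>C[C:5]#[C:1][NH:4]/[CH:3]=[CH:6]\C`.

Left side first. The reactant is a five-membered ring. Its ring atoms are C5, C1, N4, C3 and C6. C5 carries a methyl group and is double-bonded to C1. C1 carries the formal negative charge. N4 carries a hydrogen and the formal positive charge, and it is double-bonded to C3. C6 is the saturated ring carbon. It has its own methyl group and links C3 back to C5.

Right side next. The ring is gone. The chain runs from a methyl group through the C1-C5 triple bond to N4, which is neutral and still holds its hydrogen. From N4 it goes on to C3, and C3 is double-bonded to C6, which keeps its methyl group.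

The bookkeeping is now fixed. C6-C5 breaks. C1-C5 rises to a triple bond. C3-C6 rises to a double bond. N4-C3 drops to a single bond. The drawn reactant has two opposite formal charges, and the drawn product has none. The forecaster was handed the list of bonds.

Now its reasoning. The forecaster reasoned that a charge-separated reactant should be high in energy. It reasoned that a neutral conjugated product should make the step strongly downhill. The forecaster concluded that the transition state should come early. The ring would still be recognisably intact there. The forecaster thought that the cost should lie in cleaving a carbon-carbon single bond that nothing else had weakened. It judged that the gain from neutralising the charges should be balanced against that cleavage, and it guessed a barrier from that balance. The forecaster guessed a length for C6-C5 at the transition state as well.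

I leave that line now and take one question at a time. How high is the climb? The level is ωB97M-V/def2-TZVP//B3LYP-D3(BJ)/def2-SVP in the gas phase and the energies are given in electronic energy, unless something else is named; a barrier is counted from the minimum at the reactant end of the path. In the calculation, the climb to the saddle point comes out as an 82.2 kcal/mol barrier in electronic energy above the minimum at the reactant end of the path at ωB97M-V/def2-TZVP//B3LYP-D3(BJ)/def2-SVP in the gas phase. The blind forecast of 21.0 kcal/mol for the barrier in electronic energy above the minimum at the reactant end of the path at ωB97M-V/def2-TZVP//B3LYP-D3(BJ)/def2-SVP in the gas phase came out 61.2 kcal/mol too low.

One more energy belongs here. The overall step carries a reaction energy of -11.9 kcal/mol in electronic energy between the minima at the two ends of the path at ωB97M-V/def2-TZVP//B3LYP-D3(BJ)/def2-SVP in the gas phase.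

Next, the saddle point itself. The optimised structure has a single imaginary frequency of 670i cm-1, and the path runs in one stage.

I go to the breaking bond. The optimised reactant has C6-C5 measuring 1.52 Å at the reactant end of the path, and the saddle point then shows C6-C5 measuring 1.97 Å at the transition state. The forecast of 2.05 Å for C6-C5 came out 0.08 Å too long, which counts as a hit.

I turn to the electrons now: bond orders are Wiberg bond orders in the IAO basis and charges are IAO charges, at B3LYP-D3(BJ)/def2-SVP. The breaking bond shows a C6-C5 bond order of 0.41 at the transition state, and C6-C5 stands at 61% of its change in bond order. The other three changing bonds show a C1-C5 bond order of 2.02, a C3-C6 bond order of 1.05 and an N4-C3 bond order of 0.87.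

I check the two ends of the breaking bond, each atom beside its own starting value. One end has C5 with a charge of -0.03 e at the reactant end of the path, then C5 with a charge of -0.14 e at the transition state. The other end has C6 with a charge of -0.13 e at the reactant end of the path, then C6 with a charge of 0.06 e at the transition state.

Where on the path does the saddle point stand? The blind forecast that the transition state would be early does not hold: the transition state is late.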